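`COC(=O)c1ccc([C:2]#[CH:9])cc1.C[S:7][OH:8]>>COC(=O)c1ccc(/[CH:2]=[CH:9]/[S@:7](C)=[O:8])cc1`

`FC(F)(F)[C:2]#[CH:9].C[S:7][OH:8]>>C[S@@:7](/[CH:9]=[CH:2]/C(F)(F)F)=[O:8]`

Each of the two reactions drawn here, read from left to right, is a syn addition of a sulfenic acid to an alkyne over five centres, giving the vinyl sulfoxide.

The single change between the two structures is the group on C2: in the 4-(methoxycarbonyl)phenyl member it is a benzene ring that carries a methoxycarbonyl group para to C2, and in the trifluoromethyl member it is a carbon atom bearing three fluorine atoms. Each alkyne is terminal: C2 is triply bonded to C9, and C9 carries a hydrogen atom of its own. The partner in both reactions is the same molecule, methanesulfenic acid, in which a methyl group sits on S7, S7 is bonded to O8, and O8 carries H8. Two bonds form and one breaks, alike in both members: C9-S7 forms, C2-H8 forms, and O8-H8 breaks. The changed group stands directly on C2, an atom that gains a bond, and next to C9, the other alkyne carbon that gains one. The link between C2 and C9 is drawn triple in the alkyne and double in the product, and the sulfur-oxygen link is drawn single in the acid and double in the product. Each product is a vinyl sulfoxide: C9 bears S7 with its methyl group and O8, C2 bears the former H8 and the changed group, and that group and S7 stand on opposite sides of the double bond.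

All barriers here are electronic energies from one level, B3LYP-D3(BJ)/def2-SVP; at 1.0 kcal/mol or less a gap counts as too close to call; the energies in both media rest on the geometries optimised in the gas phase; the two barriers have one kind of zero: the separated molecules. In the gas phase one finds a barrier of 9.3 kcal/mol for the 4-(methoxycarbonyl)phenyl member and of 3.3 kcal/mol for the trifluoromethyl member; between the two lies a gap of 6.0 kcal/mol, the trifluoromethyl member being the lower. In a conductor-like polarizable continuum model of toluene the calculation gives 10.7 kcal/mol for the 4-(methoxycarbonyl)phenyl member and 4.2 kcal/mol for the trifluoromethyl member: the two lie 6.5 kcal/mol apart, and the trifluoromethyl member has the lower barrier. Between the gas phase and the conductor-like model of toluene the two barriers move by +1.4 kcal/mol (the 4-(methoxycarbonyl)phenyl member) and +0.9 kcal/mol (the trifluoromethyl member); the trifluoromethyl member's barrier less the 4-(methoxycarbonyl)phenyl member's makes a gap of -6.0 kcal/mol before the change and of -6.5 kcal/mol after, a move of 0.5 kcal/mol. Among 212 counted pairs that 169 reactions of the class form, a gap moves by 0.2 kcal/mol in the median where a barrier moves by 1.7 kcal/mol (sizes alone), and by 0.4 kcal/mol or less in eight pairs of ten; of the 99 pairs whose gap is called in the gas phase, the order is kept in the conductor-like model of toluene by 94, turned round by none and too close to call for 5; this pair is among those counted. Where a further pair of the class comes in, the estimate of the gap in the conductor-like model of toluene is the gap in the gas phase, to within 0.4 kcal/mol in eight cases of ten; the barriers themselves move at least twice as far: 1.7 kcal/mol in the median against 0.2 kcal/mol; none of these numbers says how accurate the continuum model is. Here the gap moves by 0.5 kcal/mol and so lies beyond the 0.4 kcal/mol that eight of ten keep; and the order stands: the lower barrier is the trifluoromethyl member's in the gas phase and in the conductor-like model of toluene.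

How often such an estimate holds was counted on some computed cases of the class; for further cases it may hold less often.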